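Which bonds change in this step, and how high is its barrier?

Let us begin with the drawing: `C[C:10]1=[CH:5][CH:4]=[C:2](C(F)(F)F)[CH2:13][CH2:3]1.N#C/[CH:12]=[CH:9]\C#N>>C[c:10]1[cH:5][cH:4][c:2](C(F)(F)F)[cH:13][cH:3]1.N#C[CH2:12][CH2:9]C#N`. The dihydroarene `C[C:10]1=[CH:5][CH:4]=[C:2](C(F)(F)F)[CH2:13][CH2:3]1` is a six-membered ring with a diene running C10, C5, C4, C2 and two methylene carbons, C13 and C3, bonded to each other. C13 stands next to C2, which bears the trifluoromethyl group, and C3 stands next to C10, which bears the methyl group. C5 and C4 each bear one hydrogen and no further group. The alkene `N#C/[CH:12]=[CH:9]\C#N` has one cyano group on each of its carbons, C12 and C9, and the two cyano groups are drawn cis.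

The step drawn here, read from left to right, is a transfer of two hydrogens from a dihydroarene to an alkene, drawn as one step.

H13 is one of the two hydrogens on C13, and H3 is one of the two on C3. Each methylene carbon gives up one hydrogen: C13-H13 breaks and C3-H3 breaks. The new bonds are H13-C12 and H3-C9, one on each alkene carbon. C12-C9 drops to a single bond. In the ring, C13-C3, C13-C2, C3-C10 and C5-C4 gain double-bond character, and C10-C5 and C4-C2, each drawn double, lose part of theirs. What is new in the products is a benzene ring, with C13 and C3 each bearing one hydrogen, and a saturated chain in which C12 and C9 are methylene carbons, each with a cyano group.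

In the steps of this class two molecules meet at the saddle point; either barrier is a height above the separated molecules; energies, harmonic frequencies and geometries are from B3LYP-D3(BJ)/def2-SVP, each gas ideal, 1 atm, 298.15 K. To the electronic barrier are added the changes in zero-point energy and thermal enthalpy and the entropy term, which is minus the temperature times the change in entropy. +9.1 kcal/mol: that is the correction of this step, whose barrier is 19.4 kcal/mol in electronic energy and 28.5 kcal/mol in free energy. +12.9 kcal/mol is the entropy term by itself: where two molecules moved and turned freely, one unit does so at the saddle point, and the rest has become vibration. With 50 of the class's steps counted the median correction is +8.7 kcal/mol; four in five range from +8.4 kcal/mol to +9.8 kcal/mol; the step told here lies inside that range. For a further step of the class: its electronic barrier plus 8.7 kcal/mol, margin 1.1 kcal/mol: enough in at least four of five counted steps. Here: 19.4 kcal/mol plus 8.7 kcal/mol makes 28.1 kcal/mol, against 28.5 kcal/mol computed: 0.4 kcal/mol apart, inside the margin. On the same geometries the more reliable ωB97M-V/def2-TZVP gives this step an electronic barrier of 30.4 kcal/mol.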